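`COC(=O)C[N:3](C)C.N#C[CH2:1][Br:5]`

Let us start at the board with what is drawn. N3 carries two methyl groups and a methylene that leads on to the ester group. C1 is a methylene end, with the cyano group on one side and Br5 on the other. The reaction we have to think about is `COC(=O)C[N:3](C)C.N#C[CH2:1][Br:5]>>COC(=O)C[N+:3](C)(C)[CH2:1]C#N.[Br-:5]`. As drawn, from left to right, this step is a Menshutkin reaction (an amine with an alkyl halide). N3-C1 forms and C1-Br5 breaks. Two neutral molecules become a cation, with the formal positive charge on N3, and a bromide anion.

All of this passes through one saddle point, and we want to say how high it stands. Which kind of energy do we quote? From which zero do we count? Let us fix a convention: barriers are counted from the separated molecules; the geometries were optimised in that medium too; unless something else is named they are given in electronic energy, in a conductor-like polarizable continuum model of acetonitrile, at ωB97M-V/def2-TZVP//B3LYP-D3(BJ)/ma-def2-SVP (with p functions on hydrogen).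

Our starting entry on the board is a barrier of 12.9 kcal/mol in electronic energy above the separated molecules at ωB97M-V/def2-TZVP//B3LYP-D3(BJ)/ma-def2-SVP (with p functions on hydrogen) in a conductor-like polarizable continuum model of acetonitrile. Now we walk through the kinds of energy, one at a time. With the vibrational ground state included, we write down a barrier of 14.1 kcal/mol in electronic energy with zero-point energy above the separated molecules at ωB97M-V/def2-TZVP//B3LYP-D3(BJ)/ma-def2-SVP (with p functions on hydrogen) in a conductor-like polarizable continuum model of acetonitrile. The next entry is a barrier of 14.2 kcal/mol in enthalpy above the separated molecules at ωB97M-V/def2-TZVP//B3LYP-D3(BJ)/ma-def2-SVP (with p functions on hydrogen) in a conductor-like polarizable continuum model of acetonitrile.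

Then we cross over to free energy. The free energy of activation is the free-energy difference between the transition state and its starting point, the quantity that enters the rate constant in transition state theory. The calculation has a barrier of 26.0 kcal/mol in free energy (harmonic, 1 atm) above the separated molecules at ωB97M-V/def2-TZVP//B3LYP-D3(BJ)/ma-def2-SVP (with p functions on hydrogen) in a conductor-like polarizable continuum model of acetonitrile. Treating the low modes separately, we write a barrier of 27.0 kcal/mol in free energy (low modes after Grimme, 1 atm) above the separated molecules at ωB97M-V/def2-TZVP//B3LYP-D3(BJ)/ma-def2-SVP (with p functions on hydrogen) in a conductor-like polarizable continuum model of acetonitrile. Now we change the standard state, and the harmonic entry becomes a barrier of 24.2 kcal/mol in free energy (harmonic, 1 M) above the separated molecules at ωB97M-V/def2-TZVP//B3LYP-D3(BJ)/ma-def2-SVP (with p functions on hydrogen) in a conductor-like polarizable continuum model of acetonitrile. Its partner on the board is a barrier of 25.1 kcal/mol in free energy (low modes after Grimme, 1 M) above the separated molecules at ωB97M-V/def2-TZVP//B3LYP-D3(BJ)/ma-def2-SVP (with p functions on hydrogen) in a conductor-like polarizable continuum model of acetonitrile.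

What about the zero itself? Two partners offer us two places to begin: the separated molecules, or the complex that they form. Put the zero at the complex and we have a barrier of 16.3 kcal/mol in electronic energy above the complex of the two partners at ωB97M-V/def2-TZVP//B3LYP-D3(BJ)/ma-def2-SVP (with p functions on hydrogen) in a conductor-like polarizable continuum model of acetonitrile. From that same complex, our last entry for the saddle point is a barrier of 19.2 kcal/mol in free energy (harmonic, 1 M) above the complex of the two partners at ωB97M-V/def2-TZVP//B3LYP-D3(BJ)/ma-def2-SVP (with p functions on hydrogen) in a conductor-like polarizable continuum model of acetonitrile. Turning to the geometry level alone, counted from the complex of the two partners the barrier in electronic energy at B3LYP-D3(BJ)/ma-def2-SVP (with p functions on hydrogen) in a conductor-like polarizable continuum model of acetonitrile is 4.9 kcal/mol higher than counted from the separated molecules. The depth of the complex is no sharp number here: in a double-zeta basis close partners borrow each other's basis functions, and that lowers both the complex and the transition state by a few kcal/mol against the separated molecules.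

Where does the step lead? The geometry level shows a -19.3 kcal/mol reaction energy in electronic energy between the minima at the two ends of the path at B3LYP-D3(BJ)/ma-def2-SVP (with p functions on hydrogen) in a conductor-like polarizable continuum model of acetonitrile. The step has a -18.5 kcal/mol reaction energy in electronic energy between the minima at the two ends of the path at ωB97M-V/def2-TZVP//B3LYP-D3(BJ)/ma-def2-SVP (with p functions on hydrogen) in a conductor-like polarizable continuum model of acetonitrile.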